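What sits on the reacting atoms of `C[Si](C)(C)[C:2]1=[CH:3][CH:7]=[CH:1][S:5][C:8]1(C)C>>C[Si](C)(C)[C:2](=[C:8](C)C)/[CH:3]=[CH:7]\[CH:1]=[S:5]`? C8, the saturated ring carbon, carries two methyl groups and is bonded to S5. C2, next to C8, carries the trimethylsilyl group. C1, on the other side of S5, carries one hydrogen.

As drawn, from left to right, this step is a six-electron ring opening of a 2H-thiopyran, in which the bond from sulfur to the saturated ring carbon breaks, to an open-chain thiocarbonyl compound with a cis middle double bond.

What has to change in the drawing? S5-C8 breaks, and no bond forms. S5-C1 rises to a double bond, C8-C2 rises to a double bond and C3-C7 rises to a double bond. C2-C3 drops to a single bond, and C7-C1 drops to a single bond.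

What would all that cost? The forecaster reasoned that the new carbon-sulfur double bond would be weak and the lost ring bond ordinary, so the opening should run uphill. It expected the two methyl groups on C8 to help a little through the new alkene, and it thought the trimethylsilyl group would change the picture little. And the saddle point? The forecaster pictured a ring bond strongly stretched there, with partial delocalization to lean on. It reasoned that the weak carbon-sulfur double bond would raise the cost, and it expected the barrier to lie above the product.

Before any energy is quoted, one matter needs fixing: the setting, unless another is named: electronic energy, ωB97M-V/def2-TZVP//B3LYP-D3(BJ)/def2-SVP, the gas phase, with a barrier measured from the reactant at its lowest located minimum.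

How high is the climb, then? The calculation finds a 30.3 kcal/mol barrier above the reactant at its lowest located minimum, in electronic energy at ωB97M-V/def2-TZVP//B3LYP-D3(BJ)/def2-SVP in the gas phase. The blind forecast of 29.0 kcal/mol for the barrier in electronic energy above the reactant at its lowest located minimum at ωB97M-V/def2-TZVP//B3LYP-D3(BJ)/def2-SVP in the gas phase came out 1.3 kcal/mol too low, which counts as a hit.

Does that figure depend on where the count starts? A second zero gives a 30.3 kcal/mol barrier above the minimum at the reactant end of the path, in electronic energy at ωB97M-V/def2-TZVP//B3LYP-D3(BJ)/def2-SVP in the gas phase.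

How far does the number move when the level changes on the same geometries? With the saddle point and the minima on both sides kept as optimised at B3LYP-D3(BJ)/def2-SVP, the barrier in electronic energy above the reactant at its lowest located minimum in the gas phase comes to 22.5 kcal/mol at B3LYP-D3(BJ)/def2-SVP, 21.8 kcal/mol at B3LYP-D3(BJ)/6-31G(d), 22.6 kcal/mol at B3LYP-D3(BJ)/def2-TZVP, 26.7 kcal/mol at PBE0-D3(BJ)/def2-SVP and 30.3 kcal/mol at ωB97M-V/def2-TZVP. Take the basis set first: going from B3LYP-D3(BJ)/def2-SVP to B3LYP-D3(BJ)/6-31G(d)//B3LYP-D3(BJ)/def2-SVP, in electronic energy in the gas phase, moves the barrier, counted from the reactant at its lowest located minimum, by 0.7 kcal/mol: the two values count as about the same. The other basis set needs its own check: going from B3LYP-D3(BJ)/def2-SVP to B3LYP-D3(BJ)/def2-TZVP//B3LYP-D3(BJ)/def2-SVP, in electronic energy in the gas phase, moves the barrier, counted from the reactant at its lowest located minimum, by 0.1 kcal/mol: the two values count as about the same. Then the functional: going from B3LYP-D3(BJ)/def2-SVP to PBE0-D3(BJ)/def2-SVP//B3LYP-D3(BJ)/def2-SVP, in electronic energy in the gas phase, raises the barrier, counted from the reactant at its lowest located minimum, by 4.2 kcal/mol.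

Where does the step lead? The path shows a reaction energy of 18.9 kcal/mol between the minima at the two ends of the path, in electronic energy at B3LYP-D3(BJ)/def2-SVP in the gas phase. The step carries a reaction energy of 24.4 kcal/mol between the minima at the two ends of the path, in electronic energy at ωB97M-V/def2-TZVP//B3LYP-D3(BJ)/def2-SVP in the gas phase. The calculation also holds a reaction energy of 20.4 kcal/mol between the reactant and the product, each at its lowest located minimum, in electronic energy at ωB97M-V/def2-TZVP//B3LYP-D3(BJ)/def2-SVP in the gas phase. The blind forecast of 12.0 kcal/mol for the reaction energy in electronic energy between the reactant and the product, each at its lowest located minimum at ωB97M-V/def2-TZVP//B3LYP-D3(BJ)/def2-SVP in the gas phase came out 8.4 kcal/mol too low.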